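`N#C[C@@H]1[C@@H](Cl)[C@H:1]2[CH:8]=[CH:7][C@@H:4]1[C:9](=O)[O:2]2>>O=[C:9]=[O:2].N#C[C@@H]1[C@@H](Cl)[CH:1]=[CH:8][CH:7]=[CH:4]1`

`CO[C@@H]1[C@@H](C#N)[C@H:4]2[C:9](=O)[O:2][C@@H:1]1[CH:8]=[CH:7]2>>O=[C:9]=[O:2].CO[C@@H]1[C@@H](C#N)[CH:4]=[CH:7][CH:8]=[CH:1]1`

Read from left to right, both reactions drawn here are of one class: each is a retro-Diels-Alder loss of carbon dioxide from the bicyclic adduct of a 2-pyrone and an alkene.

One group is swapped: the chloro member carries a chloro group at the ring position where the methoxy member carries a methoxy group, and the connectivity of the rest is common to both. Each reactant is a bridged bicyclic lactone. Its carbocycle runs through C1, C8, C7, C4 and two unlabelled saturated carbons that are bonded to each other, with a double bond between C7 and C8. The ester bridge spans the ring: carbonyl carbon C9 is attached to C4, and ring oxygen O2 is attached to C1.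

Reacting atoms, same for both members: C4-C9 breaks and C1-O2 breaks, and no new bond forms between separate atoms. C4-C7 rises to a double bond, C8-C1 rises to a double bond, C7-C8 drops to a single bond, and O2-C9 rises to a double bond.

The varied group sits on the unlabelled carbon bonded to C1, next to an atom that loses a bond and off the reacting atoms themselves. The cyano group, present in both members, sits on the unlabelled carbon bonded to C4.

Products: carbon dioxide, holding C9 and O2, plus a substituted cyclohexadiene that keeps both unlabelled carbons and their groups.

Each structure is the one optimised at B3LYP-D3(BJ)/def2-SVP, whatever the level of its energy; either member's barrier starts from the reactant at its lowest located minimum; the numbers compared are electronic energies in the gas phase; no lower barrier is named where the two lie within 1.0 kcal/mol.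

The chloro member's barrier stands at 32.7 kcal/mol and the methoxy member's at 33.7 kcal/mol at B3LYP/def2-SVP, a gap of 1.0 kcal/mol: too close to call.

At B3LYP-D3(BJ)/def2-SVP one finds a barrier of 32.5 kcal/mol for the chloro member and of 33.7 kcal/mol for the methoxy member, a gap of 1.2 kcal/mol with the chloro member as the lower.

Between B3LYP/def2-SVP and B3LYP-D3(BJ)/def2-SVP the two barriers move by -0.2 kcal/mol (the chloro member) and 0.0 kcal/mol (the methoxy member); the gap between the two, counted as the methoxy member's barrier less the chloro member's, changes from +1.0 kcal/mol to +1.2 kcal/mol, by 0.2 kcal/mol.

Across 115 counted pairs of 117 reactions in this class, the same change of level moves a barrier by 0.3 kcal/mol in the median and a pair's gap by 0.2 kcal/mol, sizes without sign; eight of ten gaps move by 0.3 kcal/mol or less; taken over the 28 pairs whose gap is called at B3LYP/def2-SVP: the same order at B3LYP-D3(BJ)/def2-SVP in 23, the other order in none, too close to call in 5; the class's count takes in this pair too.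

If a further pair of this class is in question, carry the gap over from B3LYP/def2-SVP to B3LYP-D3(BJ)/def2-SVP unchanged and allow 0.3 kcal/mol, which covers eight cases of ten; the barriers themselves move somewhat further: 0.3 kcal/mol in the median against 0.2 kcal/mol, less than twice as far; how true either level is lies outside these numbers.

Worked on this pair: a move of 0.2 kcal/mol, within the allowance of 0.3 kcal/mol; the order of the two is too close to call at B3LYP/def2-SVP and called at B3LYP-D3(BJ)/def2-SVP, with the chloro member the lower.

How often such an estimate holds was counted on some computed cases of the class; for further cases it may hold less often.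

With the geometries unchanged, a better level, ωB97M-V/def2-TZVP, gives barriers of 40.7 kcal/mol for the methoxy member and 39.8 kcal/mol for the chloro member.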